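Look at the board: `O=[C:2]=[C:8](F)F.CC(C)(C)[C:4]#[CH:6]>>CC(C)(C)[C:4]1=[CH:6][C:2](=O)[C:8]1(F)F`. Two bonds have to be made, C8-C4 and C2-C6, and each of them joins one molecule to the other. What has to give way for them? C8-C2, the double bond of the ketene, drops to a single bond. C6-C4, a triple bond in the alkyne, ends as the double bond of the ring. Does any atom leave? None does: every atom on the left of the arrow stands on the right of it.

So what are you looking at on the left? Take the ketene: C2 is bonded to oxygen and to C8, with a double bond to each, and C8 carries two fluorine atoms. Now take the alkyne: C6 is its terminal carbon and carries one hydrogen, while C4 carries a tert-butyl group, a quaternary carbon with three methyl groups on it. Neither molecule has a formal charge, and neither does the product.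

The step drawn here, read from left to right, is a [2+2] cycloaddition of a ketene with an alkyne to a cyclobutenone.

What does that mean, atom by atom? Walk round the product and you meet four carbon atoms in one ring. In ring order they are C4, C6, C2 and C8, and C8 closes back onto C4. Now look at each in turn. C2 keeps its oxygen, now as the carbonyl group of the ring, and has C6 as a new neighbour. C8 keeps both fluorine atoms and ends with four single bonds: two to fluorine, one to C2 and one to C4. C4 keeps the tert-butyl group, and C6 keeps its hydrogen.

Notice which ends have been paired. The carbon with the two fluorine atoms is bonded to the carbon with the tert-butyl group, through the new bond C8-C4. The carbonyl carbon is bonded to the carbon with the hydrogen, through the new bond C2-C6. In the product, then, the tert-butyl group stands on an alkene carbon right next to the difluorinated carbon, and the hydrogen stands on an alkene carbon right next to the carbonyl group.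

A bond's progress is the share made of its change in Wiberg bond order from end to end of the path; the energies, electronic, in the gas phase, at B3LYP-D3(BJ)/def2-SVP, count from the complex of the two partners. The barrier comes to 5.4 kcal/mol, the reaction energy to -70.8 kcal/mol. The saddle point in numbers: C8-C4 2.82 Å (bond order 0.07) and C2-C6 1.96 Å (bond order 0.35). 20%: so far, on the mean, the two forming bonds have come at the saddle point; over 54 steps of the class, computed alike, the median is 36%, and the middle eight tenths run from 22% to 46%: this step lies under the lower end of that span. Up to a reaction energy of -40.7 kcal/mol, their median, these steps make up the more downhill half, with saddle points at a median of 29%; the other half at 44%: in this class the bonds have come less far at the saddle points of the more downhill steps; this step is of the more downhill half. Its class beside two others computed alike, in the order of their median reaction energies; each gives that median and the median of how far the bonds have come at the saddle points: this step's class, 54 steps: -40.7 kcal/mol, 36%; a 1,3-dipolar cycloaddition of a nitrile sulfide to a carbonyl group, 66 steps: -23.5 kcal/mol, 32%; a Cope rearrangement, 509 steps: -2.0 kcal/mol, 49%. Of every 100 steps of this step's class 0 have the bond in C8-C4's place further along at the saddle point, 98 the one in C2-C6's place, and in 2 the two are level or no call can be made; in this step C2-C6 is the further along. A next step of this step's class has 14 points to allow for around the class's median: eight of ten or more of its steps keep within that; less far the more downhill that next step is. At the more reliable ωB97M-V/def2-TZVP the median reaction energy for the 1,3-dipolar cycloaddition of a nitrile sulfide to a carbonyl group would be about -36 kcal/mol in place of -23.5 kcal/mol.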